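Study note on one step, as drawn: `FC(F)(F)c1ccc([C:4]([CH2:5][CH2:2][CH:3]=[CH2:8])=[CH2:9])cc1>>FC(F)(F)c1ccc([C:4](=[CH2:5])[CH2:9][CH2:8][CH:3]=[CH2:2])cc1`.

The forecaster reasoned that the aryl ring stood on C4 on both sides of the arrow and that reactant and product were one compound. The step drawn here, read from left to right, is a Cope rearrangement. The molecules on the two sides of this step are the same, though atoms have changed places: the step is degenerate.

Reading the drawing for myself: the atoms C2, C3 and C8 make one three-carbon unit, and C5, C4 and C9 make the other. In the reactant, C2-C5 joins the two units. In the product, C8-C9 joins them. So C2-C5 breaks and C8-C9 forms. C8-C3 drops to a single bond, and C4-C9 drops to a single bond. C3-C2 rises to a double bond, and C5-C4 rises to a double bond. C4 carries the aryl ring, and the trifluoromethyl group stands para to C4 on that ring.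

Back to the forecast. The forecaster concluded that the transition state should be symmetric, with C2-C5 and C8-C9 of essentially equal length. It reasoned that this symmetry alone would fix the position as central. The forecaster pictured a chair-shaped ring of six atoms with C4 at the centre of one allyl fragment. It argued that the central carbons of the two allyl fragments should carry partial radical character. A conjugating aryl group on C4 should stabilise that character, and the barrier should then come out under that of the parent compound without the aryl group. The forecaster expected a tighter, more diradical-like arrangement, with both partial bonds shorter than in the unsubstituted chair. The forecaster judged the trifluoromethyl group too remote to change the barrier by more than a marginal amount. At most it might slightly reduce the stabilisation from the aryl ring compared with an unsubstituted phenyl. The forecaster expected one figure for the barrier, one common figure for the two partial bonds and a central transition state.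

Now to the calculation, where energies are given in free energy (low modes after Grimme, 1 M) at ωB97M-V/def2-TZVP//B3LYP-D3(BJ)/def2-SVP in the gas phase and a barrier is counted from the minimum at the reactant end of the path, unless something else is named. The saddle point of this step carries a single imaginary frequency of 353i cm-1. Of the stretching of the two forming and breaking bonds in the imaginary mode, C8-C9 makes up 46%.

Next the height of the step. The climb comes out as a 37.3 kcal/mol barrier in free energy (low modes after Grimme, 1 M) above the minimum at the reactant end of the path at ωB97M-V/def2-TZVP//B3LYP-D3(BJ)/def2-SVP in the gas phase. The blind forecast of 30.0 kcal/mol for the barrier in free energy (low modes after Grimme, 1 M) above the minimum at the reactant end of the path at ωB97M-V/def2-TZVP//B3LYP-D3(BJ)/def2-SVP in the gas phase lies 7.3 kcal/mol under the calculated value. Across the whole step there is a reaction energy that comes to 0.1 kcal/mol in free energy (low modes after Grimme, 1 M) between the minima at the two ends of the path at ωB97M-V/def2-TZVP//B3LYP-D3(BJ)/def2-SVP in the gas phase.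

On to the geometry. For reference, the reactant end has a C2-C5 distance of 1.54 Å at the reactant end of the path, and the product end has a C8-C9 distance of 1.54 Å at the product end of the path. Now the forming bond: the optimised structure has a C8-C9 distance of 1.78 Å at the transition state. The forecast of 1.91 Å for C8-C9 is 0.13 Å longer than the calculated value and counts as a hit. The breaking bond comes in at a C2-C5 distance of 1.79 Å. The forecast of 1.91 Å for C2-C5 is 0.12 Å longer than the calculated value and counts as a hit. Side by side, C8-C9 at the transition state, 1.78 Å, and C2-C5, 1.79 Å, are about the same.

For the bonding at the saddle point, note that the bond orders are of Wiberg's kind, in the IAO basis and the charges are IAO charges, at B3LYP-D3(BJ)/def2-SVP. Take the two carbons of the new bond. One of them starts with a charge of -0.29 e on C8 at the reactant end of the path and comes to a charge of -0.24 e on C8 at the transition state. The other starts with a charge of -0.30 e on C9 at the reactant end of the path and comes to a charge of -0.23 e on C9 at the transition state.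

The two bonds that join the units stand at a C8-C9 bond order of 0.69 and a C2-C5 bond order of 0.68. The unit around C3 has a C3-C2 bond order of 1.31 and a C8-C3 bond order of 1.30. The unit around C4 has a C5-C4 bond order of 1.25 and a C4-C9 bond order of 1.25.

How far has each joining bond come? C8-C9 stands at 70% of its change in bond order, and C2-C5 stands at 31% of its change in bond order. As for the sequence, along the path C2-C5 lags behind C8-C9. Along the path the bonds change in one stage. On average the two forming and breaking bonds stand at 50% of their change in bond order at the transition state. The blind forecast that the transition state would be central holds: the transition state is central.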